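`CC[CH2:4][S:6][S@:3](C(C)(C)C)=[O:8]`

The ring in which the bonds change has five atoms, H4, C4, S6, S3 and O8, in the reaction `CC[CH2:4][S:6][S@:3](C(C)(C)C)=[O:8]>>CC[CH:4]=[S:6].CC(C)(C)[S:3][OH:8]`. C4 carries H4 and is bonded to S6. S6 is bonded to S3, and S3 bears O8 and the tert-butyl group. Two bonds break, H4-C4 and S6-S3, and one forms, H4-O8. C4-S6 rises to a double bond, and S3-O8 drops to a single bond. The step drawn here, read from left to right, is a syn elimination of a thiosulfinate over five centres, giving a thiocarbonyl compound and a sulfenic acid.

What number is the barrier of this step? How far does that number move from one kind of energy to another, from one level of theory to another, and from one medium to another?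

The setting, unless another is named: electronic energy, ωB97M-V/def2-TZVP//B3LYP-D3(BJ)/def2-SVP, the gas phase, with a barrier measured from the reactant at its lowest located minimum. In this setting the step has a barrier that comes to 27.7 kcal/mol in electronic energy above the reactant at its lowest located minimum at ωB97M-V/def2-TZVP//B3LYP-D3(BJ)/def2-SVP in the gas phase. The bare electronic energy is the starting point for the other kinds of energy. Zero-point energy comes in first, and the step then has a barrier that comes to 24.2 kcal/mol in electronic energy with zero-point energy above the reactant at its lowest located minimum at ωB97M-V/def2-TZVP//B3LYP-D3(BJ)/def2-SVP in the gas phase. Enthalpy is the next kind, with a barrier that comes to 23.9 kcal/mol in enthalpy above the reactant at its lowest located minimum at ωB97M-V/def2-TZVP//B3LYP-D3(BJ)/def2-SVP in the gas phase. Free energy comes after it, and the calculation arrives at a barrier that comes to 25.1 kcal/mol in free energy (harmonic, 1 atm) above the reactant at its lowest located minimum at ωB97M-V/def2-TZVP//B3LYP-D3(BJ)/def2-SVP in the gas phase. The other standard state gives a barrier that comes to 25.1 kcal/mol in free energy (harmonic, 1 M) above the reactant at its lowest located minimum at ωB97M-V/def2-TZVP//B3LYP-D3(BJ)/def2-SVP in the gas phase. The treatment of low modes after Grimme gives each vibration an entropy between that of a harmonic oscillator and that of a free rotor, closer to the rotor the softer the vibration, while zero-point energy and enthalpy stay harmonic. This treatment gives a barrier that comes to 24.6 kcal/mol in free energy (low modes after Grimme, 1 atm) above the reactant at its lowest located minimum at ωB97M-V/def2-TZVP//B3LYP-D3(BJ)/def2-SVP in the gas phase. With the other standard state the step has a barrier that comes to 24.6 kcal/mol in free energy (low modes after Grimme, 1 M) above the reactant at its lowest located minimum at ωB97M-V/def2-TZVP//B3LYP-D3(BJ)/def2-SVP in the gas phase.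

The geometries now stay fixed while the level of theory changes. On the geometries optimised at B3LYP-D3(BJ)/def2-SVP, the saddle point's and those of the minima on both sides, the barrier in electronic energy above the reactant at its lowest located minimum in the gas phase comes to 17.6 kcal/mol at B3LYP-D3(BJ)/def2-SVP, 21.3 kcal/mol at B3LYP-D3(BJ)/6-31G(d), 22.7 kcal/mol at ωB97X-D/6-311+G(d,p) and 27.7 kcal/mol at ωB97M-V/def2-TZVP. The level of the geometries themselves serves as the reference for two shifts. Set against B3LYP-D3(BJ)/def2-SVP, B3LYP-D3(BJ)/6-31G(d)//B3LYP-D3(BJ)/def2-SVP raises the barrier, counted from the reactant at its lowest located minimum, by 3.7 kcal/mol; both barriers are in electronic energy in the gas phase. Set against B3LYP-D3(BJ)/def2-SVP, ωB97X-D/6-311+G(d,p)//B3LYP-D3(BJ)/def2-SVP raises the barrier, counted from the reactant at its lowest located minimum, by 5.1 kcal/mol; both barriers are in electronic energy in the gas phase.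

Solvent comes last, in four continuum settings. The barrier, counted from the reactant at its lowest located minimum, rises by 1.1 kcal/mol on the way from the gas phase into a conductor-like polarizable continuum model of acetonitrile, at B3LYP-D3(BJ)/def2-SVP, in electronic energy. In the second setting, the barrier, counted from the reactant at its lowest located minimum, moves by 0.4 kcal/mol on the way from the gas phase into the SMD (solvation model based on density) continuum model of acetonitrile, at B3LYP-D3(BJ)/def2-SVP, in electronic energy: the two values count as about the same. In the third, the barrier, counted from the reactant at its lowest located minimum, moves by 0.6 kcal/mol on the way from the gas phase into a conductor-like polarizable continuum model of toluene, at B3LYP-D3(BJ)/def2-SVP, in electronic energy: the two values count as about the same. In the fourth, the barrier, counted from the reactant at its lowest located minimum, moves by 0.0 kcal/mol on the way from the gas phase into the SMD (solvation model based on density) continuum model of toluene, at B3LYP-D3(BJ)/def2-SVP, in electronic energy: the two values count as about the same.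

The step has a reaction energy that comes to 17.3 kcal/mol in electronic energy between the minima at the two ends of the path at ωB97M-V/def2-TZVP//B3LYP-D3(BJ)/def2-SVP in the gas phase. The path shows a reaction energy that comes to 9.4 kcal/mol in electronic energy between the minima at the two ends of the path at B3LYP-D3(BJ)/def2-SVP in the gas phase.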